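Seeing the two structures, the forecaster thought of a small ring opening into a roomier one. The reactant `C[C@:1]1(/[N:5]=[CH:3]/N)O[NH:7]1` holds a three-membered ring made of C1, an oxygen and N7, and C1 also carries a methyl group and the arm that runs through N5 to C3. The product `C[C:1]1=[N:5][C@H:3](N)[NH:7]O1` is a five-membered ring. Between the two drawings N7-C1 breaks and C3-N7 forms. C1-N5 rises to a double bond, and C3-N5 drops to a single bond. The four reacting atoms, C1, N5, C3 and N7, make up a ring of four at the transition state.

The forecaster pictured the step as an attack of the lone pair on N7 at C3, and it reasoned that the old ring bond would give way as the new one came in. Opening the small ring was expected to help the step and to leave the product the more stable side. The forecaster argued that the methyl group on C1 should steady positive character growing there, and it thought that the ring oxygen would support the new double bond to N5. The amino group on C3 was expected to blunt the attack only a little. Against all this the forecaster judged the tight four-atom arrangement to be awkward and charge-separated, so it expected a barrier of middling-to-high size. With a helpful reaction energy set against a cramped geometry, the forecaster concluded that the transition state should be central. It expected the breaking bond to be clearly stretched, and it guessed that the forming bond would stand only slightly further out than the breaking one.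

Now the geometry at the saddle point. The calculation gives N7-C1 at 2.09 Å and C3-N7 at 2.60 Å at the transition state. For the electronic side of that picture, bond orders are Wiberg bond orders in the IAO basis and charges are IAO charges, at B3LYP-D3(BJ)/def2-SVP on the data set's geometries. The calculation gives N7-C1 with a bond order of 0.20 at the transition state and C3-N7 with a bond order of 0.21. On how far each has come: N7-C1 has made 80% of its change in bond order, and C3-N7 has made 21% of its change in bond order. At the transition state, C3-N7 is less advanced than N7-C1. For the pair as a whole, on average the two forming and breaking bonds stand at 51% of their change in bond order at the transition state. The two bonds that keep the frame in one piece come out as C1-N5 with a bond order of 1.53 and C3-N5 with a bond order of 1.33. The charges there are a charge of 0.45 e on C1, a charge of 0.21 e on C3 and a charge of -0.54 e on N7.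

What remains is the cost of reaching this arrangement. A word on conventions: energies are given in electronic energy at B3LYP-D3/TZVP in the gas phase, unless something else is named, and a barrier is counted from the reactant as the data set optimised it on its own. The RGD1 data set reports no path followed from this saddle point at a DFT level; it assigned the saddle point to this reaction with a trained classifier; the energies, at B3LYP-D3/TZVP, are the set's own, and the bond orders and charges are ours, at B3LYP-D3(BJ)/def2-SVP on the set's geometries. The data set lists this step in the opposite direction: the side told here as the reactant is the one that it lists as the product, and the barrier told here is counted from the data set's own energies of the saddle point and of that side. For the climb the calculation gives a 45.5 kcal/mol barrier in electronic energy at B3LYP-D3/TZVP in the gas phase (above the reactant as the data set optimised it on its own). The balance between the two rings is a reaction energy in electronic energy at B3LYP-D3/TZVP in the gas phase (between the molecules of the two sides, each as the data set optimised it on its own) that comes to -13.9 kcal/mol. For the way back the calculation gives a reverse barrier of 59.4 kcal/mol in electronic energy at B3LYP-D3/TZVP in the gas phase (above the product as the data set optimised it on its own).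

The verdicts can now be taken item by item. On the height of the climb: the blind forecast of 30.0 kcal/mol for the barrier in electronic energy at B3LYP-D3/TZVP in the gas phase (above the reactant as the data set optimised it on its own) was 15.5 kcal/mol too low. On the look of the saddle point: the blind forecast that the transition state would be central holds: the saddle point is central. On the bond of the small ring: the blind forecast of 1.95 Å for N7-C1 at the transition state was 0.14 Å too short, which counts as a hit. On the new bond to C3: the forecast of 2.05 Å for C3-N7 was 0.55 Å too short.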